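`Cl[C:4]1=[CH:6]C[CH:9]=[CH:3]1.N#C[C:7]#[CH:2]`

A chlorine atom sits on C4 and a cyano group on C7 in the reaction `Cl[C:4]1=[CH:6]C[CH:9]=[CH:3]1.N#C[C:7]#[CH:2]>>N#C[C:7]1=[CH:2][C@@H:6]2C[C@H:9]1[CH:3]=[C:4]2Cl`. The step drawn here, read from left to right, is a Diels-Alder reaction with an alkyne as the dienophile. The diene `Cl[C:4]1=[CH:6]C[CH:9]=[CH:3]1` is a five-membered carbon ring with two double bonds as drawn, C6-C4 and C3-C9, joined by the single bond C4-C3. The chlorine stands on C4, an inner carbon of the diene, and the other inner carbon, C3, bears one hydrogen. The ends of the diene are C6 and C9, each with one hydrogen and each bonded to the methylene carbon, the fifth ring atom, which is in none of the bonds that change. C6 stands right next to the chlorine-bearing C4, whereas C9 is two bonds away from it, through C3. The alkyne `[CH:2]#[C:7]C#N` has the triple bond C2-C7: C2 is the terminal carbon with one hydrogen, and C7 carries the cyano group. Two bonds form. The new bond C6-C2 joins the diene end beside the chlorine-bearing carbon to the hydrogen-bearing alkyne carbon, and the new bond C9-C7 joins the other diene end to the cyano-bearing carbon. C4-C3 rises to a double bond, while C6-C4 and C3-C9 each drop to a single bond. C2-C7 changes from a triple bond to a double bond. At the saddle point the reacting atoms C6, C2, C7, C9, C3 and C4 form a ring of six atoms. The product `N#C[C:7]1=[CH:2][C@@H:6]2C[C@H:9]1[CH:3]=[C:4]2Cl` is bicyclic: the methylene carbon now bridges C6 and C9, each of which bears one hydrogen and three carbon neighbours, the chlorine stands on the new double bond C4-C3, and the cyano group stands on the double bond C2-C7. In this class two molecules meet at the saddle point; level, geometries and harmonic frequencies: B3LYP-D3(BJ)/def2-SVP, gas phase; both barriers count from the separated molecules. Added here is the change in zero-point energy, the energy that a molecule's vibrations keep even at absolute zero. The barrier goes from 9.9 kcal/mol in electronic energy to 11.1 kcal/mol with zero-point energy: by +1.2 kcal/mol. 78 reactions counted for the class: a median correction of +1.0 kcal/mol, four in five between +0.6 kcal/mol and +1.2 kcal/mol. Adding 1.0 kcal/mol to the electronic barrier of each of these reactions gave the one with zero-point energy to within 0.4 kcal/mol in at least four cases in five: the margin to keep. For this reaction the sum is 10.9 kcal/mol, the computed barrier 11.1 kcal/mol: a gap of 0.2 kcal/mol, inside the margin.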